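What would you think on seeing these two structures side by side? The forecaster thought at once of a hydrogen moving within one molecule. Look at the reaction as drawn: `N=[C:5]=[C:6](N)[NH:3][CH3:7]>>[H]/N=[CH:5]/[C:6](N)=[NH+:3]\[CH2-:7]`. The reactant is `[CH3:7][NH:3][C:6](N)=[C:5]=N` and the product is `[H]/N=[CH:5]/[C:6](N)=[NH+:3]\[CH2-:7]`. H7 sits on the methyl carbon C7 at the start and on C5 at the end. The C7-H7 bond breaks and the C5-H7 bond forms. Which atoms take part? H7, C7, N3, C6 and C5, a ring of five atoms at the transition state. In the product as drawn, N3 carries a positive formal charge and C7 a negative one.

Now follow the reasoning of somebody who has only these drawings. The forecaster reasoned that the bond from the methyl carbon to its hydrogen would be hard to break, since it thought that hydrogen not acidic beside an amine nitrogen. It reasoned that the accepting carbon would have to bend away from a linear arrangement as the hydrogen arrives. The forecaster judged the charge-separated product to be costly without a medium around it, so it expected the step to run strongly uphill. From that the forecaster concluded that the barrier should be high. What should the transition state look like on such a climb? The forecaster expected it to lie close to the product, a late one. It expected the hydrogen to be more than halfway across, with the forming bond to C5 already shorter than the breaking bond to C7.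

That is the expectation; now the geometry. At the start the calculation gives C7-H7 measuring 1.11 Å at the reactant end of the path. At the saddle point it gives 1.37 Å for C5-H7 and 1.48 Å for C7-H7 at the transition state, with a single imaginary frequency of 1359i cm-1. How far have the two bonds come? A word on the measure: the bond orders are of Wiberg's kind, in the IAO basis and the charges are IAO charges, at B3LYP-D3(BJ)/def2-SVP. By that measure the calculation finds a C5-H7 bond order of 0.51 at the transition state and a C7-H7 bond order of 0.42. Expressed as progress, the two forming and breaking bonds have made 55% of their change in bond order on average. As for the course of the path, along the path the bonds change in one stage.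

Now you need energies, and with them a convention: the level is M06-2X/def2-TZVP//B3LYP-D3(BJ)/def2-SVP in the gas phase and the energies are given in electronic energy, unless something else is named; a barrier is counted from the minimum at the reactant end of the path. How high is the climb? The calculation gives a barrier of 35.7 kcal/mol in electronic energy above the minimum at the reactant end of the path at M06-2X/def2-TZVP//B3LYP-D3(BJ)/def2-SVP in the gas phase. For the step as a whole it gives a reaction energy of 8.6 kcal/mol in electronic energy between the minima at the two ends of the path at M06-2X/def2-TZVP//B3LYP-D3(BJ)/def2-SVP in the gas phase. And what do the other functionals say of this geometry? By the calculation, the same saddle point gives a barrier in electronic energy above the minimum at the reactant end of the path in the gas phase of 28.8 kcal/mol at B3LYP-D3(BJ)/def2-SVP, 34.4 kcal/mol at ωB97M-V/def2-TZVP and 35.7 kcal/mol at M06-2X/def2-TZVP.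

Go through the guesses one at a time with me. On the height of the climb: the blind forecast of 65.0 kcal/mol for the barrier in electronic energy above the minimum at the reactant end of the path at M06-2X/def2-TZVP//B3LYP-D3(BJ)/def2-SVP in the gas phase came out 29.3 kcal/mol too high. On the bond that H7 makes to C5: the blind forecast of 1.30 Å for C5-H7 at the transition state came out 0.07 Å too short, which counts as a hit. On the bond that H7 gives up at C7: the forecast of 1.45 Å for C7-H7 came out 0.03 Å too short, which counts as a hit. On the place of the saddle point along the path: the blind forecast that the transition state would be late does not hold: this is a central transition state.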